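We write the step on the board, `COC(=O)[C:2]1=[C:4](C(=O)OC)[C:7](=[O:8])[C:9](=[O:3])[O:5]1>>COC(=O)[C:2]([C:4](C(=O)OC)=[C:7]=[O:8])=[O:5].[C-:9]#[O+:3]`, and start with the bonds: O5-C9 and C9-C7 have to break, and no two atoms that stand apart on the left are joined on the right. The reactant `COC(=O)[C:2]1=[C:4](C(=O)OC)[C:7](=[O:8])[C:9](=[O:3])[O:5]1` is a ring of five atoms, C2, C4, C7, C9 and O5, with an ester group on C2 and another on C4. C7 carries O8 as a carbonyl oxygen, and C9 carries O3 in the same way. Taking C9 out of that ring leaves an open chain. O5-C2 rises to a double bond, C4-C2 drops to a single bond, C7-C4 rises to a double bond, and C9-O3 rises to a triple bond. On the right stand `COC(=O)C(=O)C(=C=O)C(=O)OC` and `[C-:9]#[O+:3]`, the second of these holding C9 and O3.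

The step drawn here, read from left to right, is a loss of carbon monoxide from a furan-2,3-dione to an alpha-oxoketene.

Now the questions we put to the calculation. Do O5-C9 and C9-C7 part at one moment? How high is the saddle point between these two sides, and how far does that number differ from level to level?

The saddle point and the minima on both sides are optimised at B3LYP-D3(BJ)/def2-SVP in gas phase, and each of the other levels we take up is a single point on those structures. Unless something else is named, an energy here is an electronic energy at B3LYP-D3(BJ)/def2-SVP in the gas phase, and a barrier is counted from the reactant at its lowest located minimum. Our reference entry on the board is a barrier in electronic energy above the reactant at its lowest located minimum at B3LYP-D3(BJ)/def2-SVP in the gas phase that comes to 22.8 kcal/mol. Beside it we write a 12.8 kcal/mol reaction energy in electronic energy between the separate, relaxed molecules of the two sides at B3LYP-D3(BJ)/def2-SVP in the gas phase. Each further level now gets three entries in its own row: barrier, reaction energy, shift.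

What does B3LYP/6-31G(d) make of these structures? The calculation has a barrier in electronic energy above the reactant at its lowest located minimum at B3LYP/6-31G(d)//B3LYP-D3(BJ)/def2-SVP in the gas phase that comes to 22.2 kcal/mol. In the second column goes a 9.4 kcal/mol reaction energy in electronic energy between the separate, relaxed molecules of the two sides at B3LYP/6-31G(d)//B3LYP-D3(BJ)/def2-SVP in the gas phase. Set against B3LYP-D3(BJ)/def2-SVP, B3LYP/6-31G(d)//B3LYP-D3(BJ)/def2-SVP moves the barrier, counted from the reactant at its lowest located minimum, by 0.6 kcal/mol, which counts as about the same, both in electronic energy in the gas phase.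

We start the next row. Here we write down a barrier in electronic energy above the reactant at its lowest located minimum at B3LYP-D3(BJ)/6-31G(d)//B3LYP-D3(BJ)/def2-SVP in the gas phase that comes to 21.5 kcal/mol. Its partner in the row is a 12.6 kcal/mol reaction energy in electronic energy between the separate, relaxed molecules of the two sides at B3LYP-D3(BJ)/6-31G(d)//B3LYP-D3(BJ)/def2-SVP in the gas phase. Set against B3LYP-D3(BJ)/def2-SVP, B3LYP-D3(BJ)/6-31G(d)//B3LYP-D3(BJ)/def2-SVP lowers the barrier, counted from the reactant at its lowest located minimum, by 1.3 kcal/mol, both in electronic energy in the gas phase.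

Now we turn to another name on the board: what does PBE0-D3(BJ)/def2-SVP give? On those geometries the calculation yields a barrier in electronic energy above the reactant at its lowest located minimum at PBE0-D3(BJ)/def2-SVP//B3LYP-D3(BJ)/def2-SVP in the gas phase that comes to 29.0 kcal/mol. Alongside stands a 20.3 kcal/mol reaction energy in electronic energy between the separate, relaxed molecules of the two sides at PBE0-D3(BJ)/def2-SVP//B3LYP-D3(BJ)/def2-SVP in the gas phase. Set against B3LYP-D3(BJ)/def2-SVP, PBE0-D3(BJ)/def2-SVP//B3LYP-D3(BJ)/def2-SVP raises the barrier, counted from the reactant at its lowest located minimum, by 6.2 kcal/mol, both in electronic energy in the gas phase.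

And with PBE0-D3(BJ)/def2-TZVP, what goes in the row? The calculation has a barrier in electronic energy above the reactant at its lowest located minimum at PBE0-D3(BJ)/def2-TZVP//B3LYP-D3(BJ)/def2-SVP in the gas phase that comes to 26.6 kcal/mol. Then comes a 16.1 kcal/mol reaction energy in electronic energy between the separate, relaxed molecules of the two sides at PBE0-D3(BJ)/def2-TZVP//B3LYP-D3(BJ)/def2-SVP in the gas phase. Set against B3LYP-D3(BJ)/def2-SVP, PBE0-D3(BJ)/def2-TZVP//B3LYP-D3(BJ)/def2-SVP raises the barrier, counted from the reactant at its lowest located minimum, by 3.8 kcal/mol, both in electronic energy in the gas phase.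

One row remains. On the same geometries we enter a barrier in electronic energy above the reactant at its lowest located minimum at ωB97X-D/6-311+G(d,p)//B3LYP-D3(BJ)/def2-SVP in the gas phase that comes to 24.0 kcal/mol. We complete the row with a 9.1 kcal/mol reaction energy in electronic energy between the separate, relaxed molecules of the two sides at ωB97X-D/6-311+G(d,p)//B3LYP-D3(BJ)/def2-SVP in the gas phase. Set against B3LYP-D3(BJ)/def2-SVP, ωB97X-D/6-311+G(d,p)//B3LYP-D3(BJ)/def2-SVP raises the barrier, counted from the reactant at its lowest located minimum, by 1.2 kcal/mol, both in electronic energy in the gas phase.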